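A: How close does a forecast made from the structures alone come to the calculation for this step?

B: Begin with what the forecaster could see, and what it could not. It had the drawing of the step, the list of bonds that change, the level, the medium and the questions to answer. It had no number from the calculation. Here is the step as it was drawn: `C[Se@:4](=[O:8])[CH2:1][CH2:3]c1ccncc1>>C[Se:4][OH:8].c1cc([CH:3]=[CH2:1])ccn1`. The step drawn here, read from left to right, is a selenoxide syn elimination.

Read the left side slowly. Se4 carries a methyl group, the oxygen O8 and the methylene carbon C1. C1 is joined to C3, and C3 carries H3 and a pyridine ring, attached at the ring position opposite the nitrogen. On the right side, the former H3 sits on O8, and the selenium fragment has left the carbon chain. So two bonds break, H3-C3 and C1-Se4, and one forms, H3-O8. Se4-O8 drops to a single bond, and C3-C1 rises to a double bond, which stands conjugated with the pyridine ring in the drawn product.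

From there the forecaster built its case. It pictured O8 reaching over to H3. It reasoned that the polarized bond between selenium and oxygen would make O8 a good internal base. It thought that the pyridine ring should stabilize the charge gathering on C3. It also thought that conjugation with the new double bond should help the step. The forecaster guessed one figure for the barrier from these points. For the geometry it expected a moderately stretched C1-Se4 and a still long H3-O8, with H3 roughly midway between C3 and O8. The forecaster concluded that such a structure would lie between early and late, and it called the transition state central.

Now turn to the calculation, one bond at a time. Begin with the carbon-selenium bond. It starts from a C1-Se4 distance of 2.01 Å at the reactant end of the path and stands in the optimised structure at a C1-Se4 distance of 2.35 Å at the transition state. The forecast of 2.30 Å for C1-Se4 came out 0.05 Å too short, which counts as a hit.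

Next comes the new bond to hydrogen. On the way to an H3-O8 distance of 0.97 Å at the product end of the path, the oxygen holds H3 at an H3-O8 distance of 1.28 Å at the transition state. The forecast of 1.35 Å for H3-O8 came out 0.07 Å too long, which counts as a hit.

The old bond to that hydrogen completes the trio, with an H3-C3 distance of 1.10 Å at the reactant end of the path and then an H3-C3 distance of 1.35 Å at the transition state. The four atoms around it are arranged with an angle H3-C3-C1-Se4 of -4° at the transition state.

A: And how far have the bonds come at that point?

B: Distances alone leave that open, so we need a measure: by bond order is meant the Wiberg bond order in the IAO basis, by charge the IAO charge, at B3LYP-D3(BJ)/def2-SVP. The saddle point carries an H3-O8 bond order of 0.42 at the transition state, an H3-C3 bond order of 0.46 and a C1-Se4 bond order of 0.55. The bond between the two carbons stands at a C3-C1 bond order of 1.27. The path runs in one stage, and along the path H3-C3 and H3-O8 change together. H3-O8 stands at 49% of its change in bond order at the transition state, and H3-C3 stands at 52% of its change in bond order. H3-C3 and H3-O8 are about equally far along at the transition state. C1-Se4 stands at 34% of its change in bond order at the transition state. At the transition state, H3-C3 is further along than C1-Se4. On average the three forming and breaking bonds stand at 45% of their change in bond order at the transition state. The blind forecast that the transition state would be central holds: the saddle point is central.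

The charges on the selenium and the oxygen can be read in pairs. Se4 goes from 1.08 e on Se4 at the reactant end of the path to 0.79 e on Se4 at the transition state. O8 goes from -0.88 e on O8 at the reactant end of the path to -0.71 e on O8 at the transition state.

Energies come in now, and one convention covers them: energies are given in electronic energy at ωB97M-V/def2-TZVP//B3LYP-D3(BJ)/def2-SVP in the gas phase, unless something else is named, and a barrier is counted from the minimum at the reactant end of the path. Between the two ends of the path, the calculation has a -3.1 kcal/mol reaction energy in electronic energy between the minima at the two ends of the path at ωB97M-V/def2-TZVP//B3LYP-D3(BJ)/def2-SVP in the gas phase. For the climb to the saddle point, it gives a barrier of 23.3 kcal/mol in electronic energy above the minimum at the reactant end of the path at ωB97M-V/def2-TZVP//B3LYP-D3(BJ)/def2-SVP in the gas phase. The blind forecast of 19.0 kcal/mol for the barrier in electronic energy above the minimum at the reactant end of the path at ωB97M-V/def2-TZVP//B3LYP-D3(BJ)/def2-SVP in the gas phase came out 4.3 kcal/mol too low.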